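Which groups sit on or next to the reacting atoms of `NC(=O)[c:5]1nc[cH:2][n:1][n:7]1.CC(C)(OC(F)(F)F)[C:6]#[CH:8]>>CC(C)(OC(F)(F)F)[c:6]1[c:5](C(N)=O)nc[cH:2][cH:8]1.[N:1]#[N:7]`? In the triazine `NC(=O)[c:5]1nc[cH:2][n:1][n:7]1`, C5 carries a carboxamide group and stands in the six-membered ring between N7 and the third ring nitrogen atom. Across the ring, C2 carries a hydrogen atom and stands between N1 and an unlabelled ring carbon. N1 and N7 are bonded to each other. In the alkyne `[CH:8]#[C:6]C(C)(C)OC(F)(F)F`, C8 is the terminal carbon and carries a hydrogen atom, while C6 carries a tertiary carbon with two methyl groups and a trifluoromethoxy group.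

What kind of step joins these two molecules?

As drawn, from left to right, this step is a Diels-Alder reaction of a triazine or pyridazine with an alkyne in which dinitrogen leaves in the same kinetic step. From the saddle point the path followed at this level leads down to the aromatic ring and dinitrogen; at the bicyclic adduct's geometry, far below the saddle point, it crosses a nearly flat shelf, falling only a little, without stopping at a minimum: on this path cycloaddition and loss of dinitrogen are one step.

Which bonds change between which atoms? C5-C6 forms, joining the alkyne's inner carbon to the ring carbon with the carboxamide group. C2-C8 forms, joining the terminal alkyne carbon to the opposite ring carbon. C5-N7 and N1-C2 break, and N1 and N7 leave the ring as dinitrogen, `N#N`.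

What is new in the product? `CC(C)(OC(F)(F)F)[c:6]1[cH:8][cH:2]cn[c:5]1C(N)=O` has a pyridine ring, and the triple bond C6-C8 of the alkyne is now one of its ring bonds. In this ring C5 bears the carboxamide group and stands beside the ring nitrogen, C6 bears the tertiary ether group, and C8 and C2 each bear a hydrogen atom.

Electronic energies in the gas phase, barriers from the separated molecules; both levels on geometries from B3LYP-D3(BJ)/def2-SVP. At B3LYP-D3(BJ)/def2-SVP this step's barrier is 15.8 kcal/mol, at B3LYP-D3(BJ)/def2-TZVP 21.9 kcal/mol: a move by +6.1 kcal/mol. In its class 296 steps are computed alike, median move +3.5 kcal/mol; eight of ten are found in the span from +2.7 kcal/mol to +5.0 kcal/mol: this step lies over the upper end of that span. What carries over to a next step computed alike is the barrier at B3LYP-D3(BJ)/def2-SVP plus the class's median, with an allowance of 1.5 kcal/mol, as an estimate of the barrier at B3LYP-D3(BJ)/def2-TZVP: it held in eight of ten or more of these steps. The bare distance between this step's two barriers is 6.1 kcal/mol; after the median is added the sum, 19.3 kcal/mol, stands 2.6 kcal/mol away, outside the allowance. This step is itself among the 296 steps counted.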